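`CC(C)(C)[C:8]#[N+:6][N-:1][CH:7]=[CH2:9]`

A tert-butyl group sits on C8 and a vinyl group on N1 in the step `CC(C)(C)[C:8]#[N+:6][N-:1][CH:7]=[CH2:9]>>CC(C)(C)[C:8]1=[N:6][N:1]=[CH:7][CH2:9]1`. The step drawn here, read from left to right, is a 1,5-electrocyclisation of an N-vinyl nitrile imine. The reactant `[CH2:9]=[CH:7][N-:1][N+:6]#[C:8]C(C)(C)C` is an open chain of five atoms that take part in the change, C8, N6, N1, C7 and C9, with the tert-butyl group as a branch at the C8 end. C8 carries no hydrogen and is triply bonded to N6, which bears the formal positive charge. N1 bears the formal negative charge; its two neighbours are N6 and C7, and it carries no hydrogen. C7 carries one hydrogen and is doubly bonded to C9, a terminal methylene end with two hydrogens. The two formal charges stand on adjacent nitrogen atoms, and the molecule as a whole is neutral. C8 and C9 are the two ends of the chain. Between the drawn structures one bond forms, C8-C9, and none breaks. C8-N6 drops from a triple to a double bond. C7-C9 drops to a single bond. N1-C7 rises to a double bond. The product `CC(C)(C)[C:8]1=[N:6][N:1]=[CH:7][CH2:9]1` is a five-membered ring with its two nitrogen atoms adjacent and no formal charge on any atom; C8 keeps the tert-butyl group, C7 bears one hydrogen and C9 bears two. Geometries from B3LYP-D3(BJ)/def2-SVP; on them electronic energies in the gas phase, barriers from the reactant at its lowest located minimum. The barrier of this step: 17.3 kcal/mol at B3LYP-D3(BJ)/def2-SVP; 13.8 kcal/mol at ωB97M-V/def2-TZVP; the move, -3.5 kcal/mol. Its class, 100 steps computed alike, has a median of -3.4 kcal/mol for that change, with eight of ten from -4.6 kcal/mol to -2.9 kcal/mol: this step lies inside that span. For a next step of this class computed alike: add the class's median to the barrier at B3LYP-D3(BJ)/def2-SVP and allow for 1.2 kcal/mol: in eight of ten or more of these steps the sum lay that near the barrier at ωB97M-V/def2-TZVP. For this step too the sum came within the allowance: 13.9 kcal/mol, 0.1 kcal/mol from its barrier at ωB97M-V/def2-TZVP; taken as it is, the barrier at B3LYP-D3(BJ)/def2-SVP misses that at ωB97M-V/def2-TZVP by 3.5 kcal/mol; this step is one of the 100 steps counted.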